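`[OH+]=C([CH:4]=[CH2:9])/[C:8](C(F)(F)F)=[CH:1]/C(F)(F)F`

The bonds at issue are C9-C1, C9-C4 and C8-C1, all three between carbon atoms, in the reaction `[OH+]=C([CH:4]=[CH2:9])/[C:8](C(F)(F)F)=[CH:1]/C(F)(F)F>>OC1=[C:8](C(F)(F)F)[C@@H:1](C(F)(F)F)[CH2:9][CH+:4]1`. The step drawn here, read from left to right, is a Nazarov cyclisation.

The reactant is a cation. Its five-carbon chain runs from C9 through C4 and an unlabelled oxygen-bearing carbon to C8 and C1. The oxygen is doubly bonded to that carbon, has one hydrogen and is drawn with the formal positive charge. The oxygen-bearing carbon thus has the C9-C4 double bond on one side and the C8-C1 double bond on the other. C9 and C1 are the two ends of the chain, so a ring closes when they join. C9-C1 forms, and it is the one new bond of the step. C9-C4 drops to a single bond. C8-C1 drops to a single bond. Both of these remain in the product as ring bonds, and the step as drawn cuts no bond between labelled atoms.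

The two ends of the chain are unalike as drawn. C9 is a methylene end, with two hydrogens and no other group. C1 has one hydrogen and a trifluoromethyl group. Next to C1 stands C8, which has no hydrogen, carries a second trifluoromethyl group and is bonded to the oxygen-bearing carbon. Next to C9 stands C4, which has one hydrogen and is bonded to the oxygen-bearing carbon from the other side. Both trifluoromethyl groups therefore belong to the C8-C1 unit, and the C9-C4 unit has none.

The product is again a cation. Its ring has five members, all carbon, and one of them carries a hydroxyl group. In the drawing, the hydroxyl-bearing carbon is doubly bonded to C8 and singly bonded to C4, and the formal positive charge stands on C4, which keeps its one hydrogen. C9 is now a ring methylene between C1 and C4. C1 is a stereocentre, with its hydrogen, its trifluoromethyl group, C8 and C9 as its four neighbours. The drawn structures settle these connections and formal charges, and the energies and the path come from the calculation.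

Energies are electronic, at B3LYP-D3(BJ)/def2-SVP in the gas phase, counted from the minimum at the reactant end of the path; how far a bond has come means the share made of its change in Wiberg bond order between the path's two ends. This step's barrier is 15.7 kcal/mol and its reaction energy -8.4 kcal/mol. The saddle point in numbers: C9-C1 2.11 Å (bond order 0.42). At the saddle point the forming bond has come 41% of its way; its class, 134 steps computed alike, has a median of 40%, with eight of ten from 33% to 50%: this step lies inside that span. Of these steps the half with a reaction energy of -5.8 kcal/mol or under has its saddle points at a median of 36%, the other half at 46%: in this class the bonds have come less far at the saddle points of the steps with the lower reaction energies; this step is of the half with the lower reaction energies. Beside two other classes computed alike, from the most downhill on, each with its median reaction energy and the median of how far the bonds have come at its saddle points: a 1,3-dipolar cycloaddition of an azide to an alkyne, 154 steps: -66.5 kcal/mol, 22%; a [3,3]-sigmatropic rearrangement of an allylic imidate to an amide (the Overman type), 97 steps: -19.2 kcal/mol, 45%; this step's class, 134 steps: -5.8 kcal/mol, 40%. A next step of this step's class has 10 points to allow for around the class's median: eight of ten or more of its steps keep within that; less far the lower that next step's reaction energy.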